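`C[N:3]([C:6](c1ccco1)=[O:7])[Si:8](C)(C)C>>C/[N:3]=[C:6](\c1ccco1)[O:7][Si:8](C)(C)C`

`C[N:3]([CH:6]=[O:7])[Si:8](C)(C)C>>C/[N:3]=[CH:6]/[O:7][Si:8](C)(C)C`

One class holds both reactions shown: taken from left to right as drawn, either one is a 1,3-shift of a silyl group from nitrogen to oxygen.

The 2-furyl member and the hydrogen member share one reacting core, and its atoms bear the same labels in each: N3 is the nitrogen that carries a methyl group, C6 is the carbon bonded to N3 and O7, and Si8 is the silicon of a trimethylsilyl group. The left-hand side of each reaction is a neutral molecule in which N3 is bonded to Si8 and C6 is the carbonyl carbon, double-bonded to O7. The right-hand side is an isomer of that molecule, with the trimethylsilyl group on O7. In both reactions, Si8-O7 is the new bond and Si8-N3 is lost. N3-C6 rises to a double bond, and C6-O7 drops to a single bond. The one group that is changed sits on C6, on the left-hand and right-hand sides alike: a furan ring, attached through the ring carbon next to the ring oxygen, in the 2-furyl member, and a hydrogen atom in the hydrogen member. C6 is itself an atom of N3-C6 and C6-O7, and it stands next to N3 and O7, the two atoms that exchange Si8.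

The structures of reactants and products were optimised once, at B3LYP-D3(BJ)/def2-SVP, and their harmonic frequencies come from that level too; the level B3LYP-D3(BJ)/def2-SVP and the gas phase are common to the four reaction energies; one definition serves both members: right-hand side less left-hand side, taken between the reactant and the product, each at its lowest located minimum; lower means further towards the negative; at 1.0 kcal/mol or less apart, two reaction energies are too close to call; each free energy is that of ideal gases at 1 atm and 298.15 K.

The 2-furyl member's reaction energy in electronic energy amounts to 2.9 kcal/mol, the hydrogen member's to 4.0 kcal/mol; the two differ by 1.1 kcal/mol, with the 2-furyl member the lower.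

The 2-furyl member has a reaction energy of 1.8 kcal/mol in free energy, the hydrogen member one of 3.2 kcal/mol; the 2-furyl member's reaction energy is the lower of the two, by 1.4 kcal/mol.

The difference, the hydrogen member's reaction energy less the 2-furyl member's, is itself a reaction energy: that of a formal exchange, the hydrogen member's reaction run forwards and the 2-furyl member's run backwards.

The shifts from electronic energy to free energy are -1.1 kcal/mol (the 2-furyl member) and -0.8 kcal/mol (the hydrogen member); the difference was +1.1 kcal/mol and becomes +1.4 kcal/mol: a change of 0.3 kcal/mol.

Within the class (216 counted pairs from 160 reactions), this change of the kind of energy shifts a reaction energy by 0.9 kcal/mol and the difference within a pair by 0.5 kcal/mol, median sizes; in eight pairs out of ten the difference changes by at most 1.0 kcal/mol; a lower member can be named in electronic energy in 95 pairs: in free energy the same member is lower in 66, the other in none, and the call is too close in 29; that count includes this pair.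

In the case of one more pair from this class, no correction is applied: the difference in electronic energy is taken over in free energy, and eight times out of ten that misses by 1.0 kcal/mol or less; the lower member stays the lower in 66 of 95 pairs that can be ranked; single reaction energies are shifted more, but less than twice as much: 0.9 kcal/mol against 0.5 kcal/mol in the median; agreement between the two settings is counted; the accuracy of the harmonic treatment is a separate matter.

This pair's own difference changes by 0.3 kcal/mol between the two settings, within the rule's 1.0 kcal/mol; in electronic energy as in free energy, the lower reaction energy belongs to the 2-furyl member.

How often such an estimate holds was counted on some computed cases of the class; for further cases it may hold less often.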